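The bonds to be made and broken stand in the labels of the reaction as drawn, `c1ccc([N+:1](=[CH2:3])[O-:2])cc1.O=[N+]([O-])[CH:6]=[CH2:9]>>O=[N+]([O-])[C@@H:6]1[O:2][N:1](c2ccccc2)[CH2:3][CH2:9]1`. As drawn, from left to right, this step is a 1,3-dipolar cycloaddition of a nitrone to an alkene. Two bonds form, C3-C9 and O2-C6, and each of them joins an atom of one molecule to an atom of the other. The left side holds two molecules. One is the nitrone `[CH2:3]=[N+:1]([O-:2])c1ccccc1`, whose three-atom unit runs from the methylene carbon C3 through the nitrogen N1 to the oxygen O2; C3 is doubly bonded to N1, N1 bears a phenyl ring and the formal positive charge, and O2 bears the formal negative charge. The other is nitroethene, `[CH2:9]=[CH:6][N+](=O)[O-]`, an alkene with a methylene end at C9 and, at C6, one hydrogen and a nitro group. The right side holds one molecule, `O=[N+]([O-])[C@H:6]1[CH2:9][CH2:3][N:1](c2ccccc2)[O:2]1`, a saturated five-membered ring of O2, N1, C3, C9 and C6. C3-N1 drops to a single bond, and C9-C6 drops to a single bond. The carbon-nitrogen and carbon-carbon double bonds of the left side are gone, while no pair of atoms bonded on the left is parted on the right. N1 and O2 carry no formal charge in the ring. C6 is a stereocentre of the product, drawn as one configuration, and it bears the nitro group.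

The two reaction energies told here are taken between the separate, relaxed molecules of the two sides, as the product side's energy less the reactant side's; in this class two molecules become one; a single level serves throughout, B3LYP-D3(BJ)/def2-SVP in the gas phase, for geometries and harmonic frequencies too; 298.15 K, every species an ideal gas at 1 atm. The correction of this step is +17.1 kcal/mol: its reaction energy is -39.9 kcal/mol in electronic energy and -22.8 kcal/mol in free energy. Two molecules end as one, so free motion has turned into vibration: the entropy term alone comes to +13.7 kcal/mol; the remaining +3.4 kcal/mol of the correction comes from zero-point energy and thermal enthalpy. Class aside, over 22,021 computed steps in which two molecules become one, none larger than 28 non-hydrogen atoms, the corrections have their median at +18.1 kcal/mol; +16.1 kcal/mol to +19.7 kcal/mol holds four in five; a step of an unknown class can go by this: add 18.1 kcal/mol to its electronic reaction energy, give or take 2.0 kcal/mol. That count is mostly of cycloadditions, though, and a whole class of any kind can lie outside its margin, often at about 15 kcal/mol. Among 493 counted steps of this class the median correction is +17.5 kcal/mol; +16.6 kcal/mol to +18.5 kcal/mol holds four in five; this step lies inside that range. On a further step of the class the estimate of the reaction energy in free energy is its electronic reaction energy plus 17.5 kcal/mol, give or take 1.0 kcal/mol, that range's farthest reach from its median; it is the correction's spread that the margin measures: how accurate the reaction energy is at this level is another matter. Worked on this step, the rule by the count of molecules gives -21.8 kcal/mol; computed: -22.8 kcal/mol; 1.0 kcal/mol apart, inside the count's margin of 2.0 kcal/mol. With the class's median instead, -39.9 kcal/mol plus 17.5 kcal/mol makes -22.4 kcal/mol, 0.4 kcal/mol away from the computed -22.8 kcal/mol, inside the class's margin of 1.0 kcal/mol; the nearer estimate is the class's.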